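Both reactions start from the same amine, `C[N:1](C)C`, whose nitrogen N1 carries three methyl groups and a lone pair. Its partner in the propargyl member is `C#CCBr`, and its partner in the 4-cyanobenzyl member is `N#Cc1ccc(CBr)cc1`. Drawn with labels, the two reactions are `C[N:1](C)C.C#C[CH2:9][Br:6]>>C#C[CH2:9][N+:1](C)(C)C.[Br-:6]` and `C[N:1](C)C.N#Cc1ccc([CH2:9][Br:6])cc1>>C[N+:1](C)(C)[CH2:9]c1ccc(C#N)cc1.[Br-:6]`. In each, N1-C9 forms and C9-Br6 breaks. The neutral amine ends as an ammonium cation, and Br6 leaves as bromide. The one change lies in the group on Br6. Its carbon C9 is a methylene in both members, and this is the atom that gains one bond and loses another. The remaining substituent on C9 stands next to that reacting atom: an ethynyl group in the propargyl member, a benzene ring in the 4-cyanobenzyl member. The cyano group sits further off, on the ring carbon para to C9.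

From the structures the forecaster reasoned that the comparison would come down to how well each group next to C9 stabilizes the transition state. It reasoned that the ring would spread the charge of that transition state over a large surface. The para cyano group should make C9 more electrophilic toward N1. The forecaster argued that the triple bond would also help, but that its short pi unit would delocalize less than the ring. The forecaster concluded that the 4-cyanobenzyl member would have the lower barrier by a gap of its own estimate.

The level is ωB97M-V/def2-TZVP//B3LYP-D3(BJ)/ma-def2-SVP (with p functions on hydrogen) in a conductor-like polarizable continuum model of acetonitrile and the energies are given in electronic energy, unless something else is named; a barrier is counted from the separated molecules; the geometries were optimised in that medium too. Concerning the order of the two members, the blind forecast that the 4-cyanobenzyl member would have the lower barrier holds: the barrier in electronic energy above the separated molecules at ωB97M-V/def2-TZVP//B3LYP-D3(BJ)/ma-def2-SVP (with p functions on hydrogen) in a conductor-like polarizable continuum model of acetonitrile for the propargyl member, 9.2 kcal/mol, is higher than that for the 4-cyanobenzyl member, 6.9 kcal/mol. The blind forecast of 2.0 kcal/mol for the gap by which the 4-cyanobenzyl member would lie below the other, both barriers taken in electronic energy above the separated molecules at ωB97M-V/def2-TZVP//B3LYP-D3(BJ)/ma-def2-SVP (with p functions on hydrogen) in a conductor-like polarizable continuum model of acetonitrile, came out 0.3 kcal/mol too small, which counts as a hit. Stated from one member to the other, the barrier in electronic energy above the separated molecules at ωB97M-V/def2-TZVP//B3LYP-D3(BJ)/ma-def2-SVP (with p functions on hydrogen) in a conductor-like polarizable continuum model of acetonitrile of the 4-cyanobenzyl member lies 2.3 kcal/mol below that of the propargyl member.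

The transition states come next. Bond orders are Wiberg bond orders in the IAO basis, at B3LYP-D3(BJ)/ma-def2-SVP (with p functions on hydrogen). The questions at each saddle point concern N1-C9, the bond to the incoming nitrogen, then C9-Br6, the bond to the departing bromide, and then how evenly the two change. In the optimised structures, the two members are about the same in the N1-C9 distance, the C9-Br6 distance, the mean share of their change in bond order that the two forming and breaking bonds have made and the synchronicity, all at the transition state. The transition state is early in both members. For the end of the step, the reaction energy in electronic energy between the separate, relaxed molecules of the two sides at ωB97M-V/def2-TZVP//B3LYP-D3(BJ)/ma-def2-SVP (with p functions on hydrogen) in a conductor-like polarizable continuum model of acetonitrile for the propargyl member, -25.6 kcal/mol, and that for the 4-cyanobenzyl member, -24.7 kcal/mol, are about the same. A second pair of barriers stands beside the first: the barrier in electronic energy above the separated molecules at B3LYP-D3(BJ)/ma-def2-SVP (with p functions on hydrogen) in a conductor-like polarizable continuum model of acetonitrile for the propargyl member, 1.8 kcal/mol, is higher than that for the 4-cyanobenzyl member, -0.5 kcal/mol.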